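`C[S@@:9](=[N:7]C(=O)CC#N)[C:5](C)(C)[CH3:8]`

The bonds to make and break are H8-N7, H8-C8 and C5-S9, and their heavy atoms carry these labels in the drawing: `C[S@@:9](=[N:7]C(=O)CC#N)[C:5](C)(C)[CH3:8]>>C[S:9][NH:7]C(=O)CC#N.C[C:5](C)=[CH2:8]`. As drawn, from left to right, this step is a syn elimination of a sulfilimine over five centres, the nitrogen taking the beta hydrogen, giving an alkene and a sulfenamide. The reactant is a single molecule built round the sulfur S9, which carries three groups: a methyl group, a tert-butyl group joined through its central carbon C5, and N7, drawn with a double bond to S9. S9 is drawn as a stereocentre. N7 carries a cyanoacetyl group, whose carbonyl carbon stands on N7 and leads on to a methylene and a cyano group. C5 bears two methyl groups in addition to S9 and C8. C8 is a third methyl carbon on C5, and H8 is one of its three hydrogens. H8-C8 breaks and H8-N7 forms. C5-S9 breaks in the same step, and C8-C5 rises to a double bond. The step gives two molecules. The alkene has its new double bond between C5 and C8, with C5 holding two methyl groups and C8 a methylene end. The sulfenamide has S9 with its methyl group and a single bond to N7, and N7 now bears the former H8 beside the cyanoacetyl group. B3LYP-D3(BJ)/def2-SVP for energies, geometries and harmonic frequencies alike, an ideal gas at 298.15 K and 1 atm; in this class one molecule passes through the saddle point, and barriers count from the reactant at its lowest located minimum. From electronic to Gibbs free energy a barrier adds three changes: zero-point energy, thermal enthalpy, and entropy times minus the temperature. The correction of -3.6 kcal/mol carries this step's electronic barrier, 20.2 kcal/mol, to the barrier in free energy, 16.6 kcal/mol. Four in five corrections among 95 counted steps of this class fall between -4.2 kcal/mol and -3.1 kcal/mol; the median is -3.6 kcal/mol; the step told here lies inside that range. Taking 3.6 kcal/mol off the electronic barrier of each of these steps gave the one in free energy to within 0.6 kcal/mol in at least four cases in five: the margin to keep. For this step the median correction gives 16.6 kcal/mol, the computed barrier 16.6 kcal/mol: a gap of 0.0 kcal/mol, inside the margin. This step's electronic barrier is better taken from ωB97M-V/def2-TZVP, which on the same geometries gives 32.3 kcal/mol.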